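Which bonds have to be made and broken in `C[C:4]1(C)[O:5][CH:8]=[C:1]1c1ccc(Br)cc1>>C[C:4](C)=[C:1](c1ccc(Br)cc1)[CH:8]=[O:5]`?

The step drawn here, read from left to right, is a four-electron ring opening of a 2H-oxete.

The drawing breaks one bond, O5-C4, and joins no two atoms that were apart. O5-C8 rises to a double bond. C1-C4 rises to a double bond. C8-C1 drops to a single bond.

What are the two molecules? The reactant is a four-membered ring of C4, O5, C8 and C1. The product is an open-chain aldehyde, with C8 as the aldehyde carbon and with C1 and C4 as the two carbons of an alkene.

What do the reacting atoms carry? C4 carries two methyl groups. C1 carries a phenyl ring with a bromine para to the point of attachment. C8 carries one hydrogen, and O5 carries no group at all.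

How many neighbours does each end of the broken bond have? O5 has two in the reactant, C4 and C8, and one in the product, C8. C4 has four in the reactant and three in the product: C1 and the two methyl carbons.

All barriers rest on electronic energies from B3LYP-D3(BJ)/def2-SVP; every structure stays as optimised in the gas phase; a solvent model changes the energy alone; a barrier is counted from the reactant at its lowest located minimum.

This step has a barrier of 24.4 kcal/mol in the gas phase and one of 22.3 kcal/mol in a conductor-like polarizable continuum model of acetonitrile, a shift of -2.1 kcal/mol with the change of medium.

Taking the 318 counted steps of the class together, the median shift of the barrier is -1.7 kcal/mol; eight of ten lie between -2.4 kcal/mol and -0.8 kcal/mol; this step is one of the counted; it lies within that span.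

When a further step of the class is taken up, the estimate of the barrier in the conductor-like model of acetonitrile is the value in the gas phase less 1.7 kcal/mol; the margin on that is 0.9 kcal/mol, the farthest that the span runs from its median; what the margin covers is the shift's spread among the counted steps, not a model's error; at 0.9 kcal/mol the margin is over half of the median's 1.7 kcal/mol: the rule says which way the barrier shifts rather than how far.

Carried out on this step, the rule gives 24.4 kcal/mol less 1.7 kcal/mol, that is 22.7 kcal/mol, beside 22.3 kcal/mol computed in the conductor-like model of acetonitrile; the two lie 0.4 kcal/mol apart, inside the margin; without the 1.7 kcal/mol of the rule the gap is 2.1 kcal/mol.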